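How high is the climb in this step? I write it down: `CC[N+:3](=[CH2:9])[O-:7].COC[N:5]=[CH2:8]>>CC[N:3]1[CH2:9][N:5](COC)[CH2:8][O:7]1`. The step drawn here, read from left to right, is a 1,3-dipolar cycloaddition of a nitrone to an imine. Partner A is `[CH2:9]=[N+:3]([O-:7])CC`, which bears N3, O7 and C9, and partner B is `[CH2:8]=[N:5]COC`, which bears N5 and C8.

I read the drawing atom by atom. In partner A, N3 carries an ethyl group, O7 and a double bond to C9. The drawing puts a formal plus on N3 and a formal minus on O7. In partner B, N5 carries a methoxymethyl group and a double bond to C8. C9 and C8 are both methylene ends. Two bonds form: C9-N5 and O7-C8. C9-N3 drops to a single bond. N5-C8 drops to a single bond. The product holds a ring of five atoms, running through N3, C9, N5, C8 and O7. The ethyl group and the methoxymethyl group each stay on a ring nitrogen.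

I go to the transition state. Its reacting atoms form a ring of five atoms, and its shape is endo. How long are the new bonds there? The optimised structure has 1.95 Å for C9-N5 and 2.06 Å for O7-C8 at the transition state. The finished ring has C9-N5 at 1.46 Å at the product end of the path and O7-C8 at 1.44 Å.

Now I need bond orders, and I fix the terms: charges are IAO charges and bond orders are Wiberg bond orders in the IAO basis, at B3LYP-D3(BJ)/def2-SVP. How far has each new bond come? The bond order of C9-N5 at the transition state, 0.45, is larger than that of O7-C8, 0.38. The bonds already present show C9-N3 with a bond order of 1.36 at the transition state, N5-C8 with a bond order of 1.53 and N3-O7 with a bond order of 1.15. Where between the two ends does this structure lie? On average the two forming bonds stand at 42% of their change in bond order. This is a central transition state. Is there any intermediate stage to look for? The path runs in one stage.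

I turn to energies: the level is ωB97M-V/def2-TZVP//B3LYP-D3(BJ)/def2-SVP in the gas phase, the energies are given in free energy (low modes after Grimme, 1 M) and a barrier is counted from the complex of the two partners, unless something else is named. Which partner gives electrons? The gap from the HOMO of partner A to the LUMO of partner B at B3LYP-D3(BJ)/def2-SVP, 5.5 eV, is smaller than the gap from the HOMO of partner B to the LUMO of partner A at B3LYP-D3(BJ)/def2-SVP, 6.2 eV. I check the charges next, and the partners carry a net charge of 0.02 e on partner A at the transition state and a net charge of -0.02 e on partner B at the transition state. What does it cost to bend each partner into shape? The electronic distortion energy of partner A at B3LYP-D3(BJ)/def2-SVP in the gas phase, 16.4 kcal/mol, is larger than that of partner B, 6.4 kcal/mol. What do the two bent partners offer each other? I find an electronic interaction energy of -19.1 kcal/mol between the two distorted partners at the transition state at B3LYP-D3(BJ)/def2-SVP in the gas phase.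

Back to my question. The climb comes out as a 16.8 kcal/mol barrier in free energy (low modes after Grimme, 1 M) above the complex of the two partners at ωB97M-V/def2-TZVP//B3LYP-D3(BJ)/def2-SVP in the gas phase. Where does the step end? It closes with a reaction energy that comes to -15.6 kcal/mol in free energy (low modes after Grimme, 1 M) between the minima at the two ends of the path at ωB97M-V/def2-TZVP//B3LYP-D3(BJ)/def2-SVP in the gas phase.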